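Student: How high is the barrier for closing `C/[C:1](N)=[C:7](/C)[N:8]=[C:2](N)N` to the four-membered ring `CC1=NC(N)(N)C1(C)N`, and what does the saddle point look like?

Tutor: Let me begin with a forecaster who saw only the two drawings and no number. The forecaster pictured the step as a polar ring closure, with C1 as the nucleophilic terminus and C2 as the electrophilic one. It reasoned that the amino group on C1 and the two amino groups on C2 would give the closure a push-pull character (a mistake, since these groups are all π donors and none supplies the pull), and that this should bring the barrier below that of a closure without such groups. Against that supposed help, the forecaster argued that C2 would have to give up the delocalisation it shares with its nitrogen neighbours. It also thought that a small ring would be costly to close. The product was therefore expected to lie above the reactant, and the transition state was expected to be late. With a late saddle point, the forecaster reasoned that the new bond should be fairly short there. For the barrier it expected the cost of the closure to outweigh the supposed polar help.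

Now the structures themselves, with labels: `C/[C:7]([N:8]=[C:2](N)N)=[C:1](/C)N>>C[C:7]1=[N:8][C:2](N)(N)[C:1]1(C)N`. In the reactant the chain runs from C1 over C7 and N8 to C2. In the product C2-C1 forms, so a ring of four atoms closes. C7-C1 drops to a single bond, C7-N8 rises to a double bond, and C2-N8 drops to a single bond.

What does the saddle point show? For the new bond the calculation gives C2-C1 measuring 2.12 Å at the transition state. A word on terms: by bond order is meant the Wiberg bond order in the IAO basis, by charge the IAO charge, at B3LYP-D3(BJ)/def2-SVP on the data set's geometries. The calculation finds a bond order of 0.39 for C2-C1 at the transition state, and on its share of the change, C2-C1 has made 42% of its change in bond order. Around the ring the calculation gives a bond order of 1.22 for C7-C1, a bond order of 1.53 for C7-N8 and a bond order of 1.21 for C2-N8. On the two carbon atoms that join, it gives a charge of 0.04 e on C1 and a charge of 0.30 e on C2.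

Next the energies, and here a convention is needed: energies are given in electronic energy at B3LYP-D3/TZVP in the gas phase, unless something else is named, and a barrier is counted from the reactant as the data set optimised it on its own. The saddle point and the energies, at B3LYP-D3/TZVP, come from the RGD1 data set, which assigned the saddle point to this reaction with a trained classifier and reports no path followed from it at a DFT level; ours, on the data set's geometries, are the bond orders and charges, at B3LYP-D3(BJ)/def2-SVP. For the closure the calculation gives a barrier in electronic energy at B3LYP-D3/TZVP in the gas phase (above the reactant as the data set optimised it on its own) that comes to 45.9 kcal/mol. Between the two sides it gives a 19.7 kcal/mol reaction energy in electronic energy at B3LYP-D3/TZVP in the gas phase (between the molecules of the two sides, each as the data set optimised it on its own). For the way back, the ring opening, it gives a reverse barrier of 26.2 kcal/mol in electronic energy at B3LYP-D3/TZVP in the gas phase (above the product as the data set optimised it on its own).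

That leaves the three items one by one. On the length of the new bond: the blind forecast of 2.10 Å for C2-C1 at the transition state was 0.02 Å too short, which counts as a hit. On where the saddle point stands between the two sides: the blind forecast that the transition state would be late does not hold: the saddle point is central. On the height of the barrier: the blind forecast of 36.0 kcal/mol for the barrier in electronic energy at B3LYP-D3/TZVP in the gas phase (above the reactant as the data set optimised it on its own) was 9.9 kcal/mol too low.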